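`N#C[C:6]#[N+:4][O-:5].CO/[CH:3]=[CH:7]\C`

Five atoms make up the ring in which the bonds change at the saddle point of this step: C3, C6, N4, O5 and C7, as labelled in `N#C[C:6]#[N+:4][O-:5].CO/[CH:3]=[CH:7]\C>>CO[C@@H:3]1[C:6](C#N)=[N:4][O:5][C@@H:7]1C`. Three of the five come from `N#C[C:6]#[N+:4][O-:5]`: the carbon C6, which carries the cyano group, the nitrogen N4 and the terminal oxygen O5. N4 is drawn with a plus and O5 with a minus, and a triple bond ties C6 to N4. The other two atoms, C3 and C7, are the carbons of the double bond in `C/[CH:7]=[CH:3]\OC`. C3 carries the methoxy group and C7 the methyl group, and these two groups are drawn cis across that double bond, with one hydrogen on each carbon.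

The two ends of the first unit, C6 and O5, are the atoms that take up new partners. As drawn, C6 binds C3 and O5 binds C7. C6-C3 forms and O5-C7 forms in the same step, and the result is `CO[C@@H:3]1[C:6](C#N)=[N:4][O:5][C@@H:7]1C`. C3-C7 drops to a single bond, and C6-N4, a triple bond on the left, stands as a double bond on the right. The plus and the minus are absent from the product. Reading round its ring from C3, one meets C6, N4, O5, C7 and then C3 again. The cyano group stays on C6 as a substituent outside the ring. The methoxy group therefore stands on the ring carbon next to C6, and the methyl group on the ring carbon next to O5. C3 and C7 each carry four different substituents in the product and are drawn as stereocentres.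

How high does this saddle point lie? No structure was relaxed in a solvent: each number there rests on single points at the gas-phase geometries and is set against the gas phase; energies are electronic, at B3LYP-D3(BJ)/def2-SVP, the barrier counted from the complex of the two partners; 0.5 kcal/mol or less counts as about the same. For this step the calculation gives a barrier of 17.0 kcal/mol in the gas phase. Acetonitrile lowers the barrier by 1.1 kcal/mol in the conductor-like model and lowers it by 1.0 kcal/mol in SMD. Toluene lowers the barrier by 0.6 kcal/mol in the conductor-like model and leaves it unchanged to the tenth of a kcal/mol in SMD: the second counts as about the same as in the gas phase. In the conductor-like model the barrier comes out about the same in acetonitrile and in toluene: 0.5 kcal/mol apart. By charge is meant the IAO charge. The labelled atoms are C3 and C7, the carbons of the double bond as drawn, and C6, N4 and O5 of the other reactant; at them C6-C3 and O5-C7 form, C3-C7 drops to a single bond, and C6-N4 goes from a triple to a double bond as drawn. The labelled atoms bear 0.15 e less charge, whatever its sign, at the transition state than at the reactant end of the path. In every 100 steps computed alike whose labelled atoms bear over 0.10 e less charge, signs aside, at the transition state, acetonitrile in the conductor-like model lowers the barrier in 31, raises it in 33 and leaves it about the same in 36: this step belongs to the 31 with the lower barrier; in SMD acetonitrile lowers this step's barrier.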